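I begin with the drawing, `CC(=O)N(C)[C:8]1=[C:5](C)[CH2:1][N:9]=[N:4][CH2:7]1>>CC(=O)N(C)[C:8]([C:5](C)=[CH2:1])=[CH2:7].[N:9]#[N:4]`. The ring carbon C8 carries a nitrogen that lies outside the ring. That nitrogen bears a methyl group and an acetyl group. Its ring neighbour C5 carries a plain methyl group. C8 and C5 share the ring's carbon-carbon double bond, and they are the only ring carbons with substituents. C1 is a methylene carbon next to C5. C7 is a methylene carbon next to C8. N9 is bonded to C1, N4 is bonded to C7, and the two nitrogens are joined by a double bond. The ring of the reactant has six members. The two sides of that ring differ. One side carries the methyl group, the other the substituted nitrogen.

Now the ledger of bonds. Two bonds break, C1-N9 and C7-N4. C1-C5 rises to a double bond. C8-C7 rises to a double bond. C5-C8 drops to a single bond. N4-N9 rises to a triple bond. On the right of the arrow I read an open chain of four carbons, C1, C5, C8 and C7, beside a free molecule of dinitrogen. The methyl group stays on C5 and the substituted nitrogen stays on C8. I commit to that ledger.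

As drawn, from left to right, this step is a retro-Diels-Alder loss of dinitrogen from a 3,6-dihydropyridazine to a diene.

Before any number, I set down what a forecaster expected from these structures alone. The forecaster reasoned that the products should be very stable and the step strongly exothermic. It concluded that the transition state should be early. The forecaster judged that the new pi bonds would be barely begun at that point. The forecaster expected a barrier clearly below that of a comparable all-carbon ring. The forecaster argued that the nitrogen on C8 should feed electron density into the developing C8-C7 double bond. The methyl group on C5 was thought to be a weaker donor. The forecaster inferred that C7-N4 should lengthen ahead of C1-N9. The forecaster assumed that the second carbon-nitrogen bond would have no reason to pause once the first was largely broken. The forecaster pictured one transition state and one continuous stage, with no intermediate expected on the way.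

I turn to the calculation now. Energies are given in electronic energy at B3LYP-D3(BJ)/def2-SVP in the gas phase, unless something else is named, and a barrier is counted from the minimum at the reactant end of the path. Bond orders are Wiberg bond orders in the IAO basis and charges are IAO charges. The bonds to watch are C1-N9 and C7-N4. I take my stops in order along the path, from the reactant end onward. My first stop lies close to the start of the stretch. 1% into the stretch of the path in which the bonds change, the electronic energy at B3LYP-D3(BJ)/def2-SVP in the gas phase stands at 2.5 kcal/mol above the minimum at the reactant end of the path; C1-N9 is 1.56 Å long (bond order 0.91), C7-N4 is 1.56 Å long (0.91).

Where does the transition state lie? The transition state comes at 29% of the stretch of the path in which the bonds change. The blind forecast that the transition state would be early does not hold: judged by how far the bond changes have come, the transition state is central. What do the same two bonds look like at that saddle point? 29% into the stretch of the path in which the bonds change, the electronic energy at B3LYP-D3(BJ)/def2-SVP in the gas phase stands at 11.3 kcal/mol above the minimum at the reactant end of the path; C1-N9 is 1.85 Å long (bond order 0.57), C7-N4 is 1.85 Å long (0.57).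

I take the energy of the saddle point next. The step has a barrier in electronic energy above the minimum at the reactant end of the path at B3LYP-D3(BJ)/def2-SVP in the gas phase that comes to 11.3 kcal/mol. Beside it stands a barrier in electronic energy above the minimum at the reactant end of the path at ωB97M-V/def2-TZVP//B3LYP-D3(BJ)/def2-SVP in the gas phase that comes to 14.3 kcal/mol. On the height of the barrier, the blind forecast of 24.0 kcal/mol for the barrier in electronic energy above the minimum at the reactant end of the path at B3LYP-D3(BJ)/def2-SVP in the gas phase lies 12.7 kcal/mol over the calculated value.

Do the two carbon-nitrogen bonds change together or one after the other? At the transition state, C7-N4 and C1-N9 are about equally far along. C1-N9 reaches half of its change at 35% of the stretch of the path in which the bonds change. C7-N4 reaches half of its change at 35% of that stretch. For the sequence, the blind forecast that C7-N4 would change before C1-N9 along the path does not hold: along the path C7-N4 and C1-N9 change together.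

The shape of the path is the next matter to settle. The forecast that the path would run in one stage holds: the path runs in one stage.

I go on past the saddle point. I stay with the same two bonds at my next stop. 48% into the stretch of the path in which the bonds change, the electronic energy at B3LYP-D3(BJ)/def2-SVP in the gas phase stands at 4.9 kcal/mol above the minimum at the reactant end of the path; C1-N9 is 2.05 Å long (bond order 0.30), C7-N4 is 2.05 Å long (0.30).

The point at 48% of that stretch is not the path's end: its energy stands 34.3 kcal/mol above the minimum at the product end of the path. For the step as drawn, the calculation gives a reaction energy of -29.4 kcal/mol in electronic energy between the minima at the two ends of the path at B3LYP-D3(BJ)/def2-SVP in the gas phase. With the geometries unchanged, a better level, ωB97M-V/def2-TZVP, gives this step a reaction energy of -34.9 kcal/mol.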